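The forecaster thought at once of a comfortable five-membered ring that would have to be torn into two fragments. The ring in question is `Cc1c(N)o[nH]c1=O`, labelled `C[c:3]1[c:6](N)[o:8][nH][c:7]1=O`. A methyl group stands on C3, an amino group on C6, and C7 is the carbonyl carbon of the ring.

What has to happen is plain from the drawing. C7-C3 breaks and C6-O8 breaks. C7-O8 forms and closes a three-membered ring of C7, the ring nitrogen and O8. The fragments are `C[C:3]#[C:6]N` and `O=[C:7]1N[O:8]1`. The four reacting atoms C3, C6, O8 and C7 make up a ring of four at the transition state.

How high should the barrier be? The forecaster reasoned that the reactant would give up the stabilization of its heterocycle. It reasoned that both products would be poor ones, a reactive alkyne and a small ring with a weak nitrogen-oxygen bond. The forecaster judged that the methyl and amino groups could not make up for these costs. The barrier was therefore expected to be very high.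

Where along the path should the saddle point lie? The forecaster argued that so costly a reaction should have a transition state resembling the products. A late saddle point was expected.

What should the changing bonds look like there? The forecaster pictured C7-C3 as largely broken at such a point. It thought that C7-O8 would be on its way to closing, but that it would still be longer than in the small ring of the product.

Now the geometry of the saddle point. The calculation gives 1.54 Å for C7-O8 and 1.59 Å for C7-C3 and 2.35 Å for C6-O8 at the transition state. For C7-C3 the starting value is C7-C3 measuring 1.45 Å at the reactant end of the path, and for the carbon-oxygen bond of the ring it is C6-O8 measuring 1.35 Å. The new bond ends as C7-O8 measuring 1.32 Å at the product end of the path.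

How far has each bond come? A word on the measures: the bond orders are of Wiberg's kind, in the IAO basis and the charges are IAO charges. The calculation finds that C6-O8 has covered 90% of the way to its product bond order at the transition state, while C7-O8 has covered 59% of the way to its product bond order. For the carbon-carbon bond, C7-C3 has covered 31% of the way to its product bond order. As for the sequence, C6-O8 is further along than C7-O8 at the transition state, and at the transition state, C7-C3 is less advanced than C7-O8. Over the whole set, on average the three forming and breaking bonds stand at 60% of their change in bond order at the transition state.

Which motion carries the molecule over the top? The saddle point has a single imaginary frequency of 312i cm-1. Within that mode, C6-O8 makes up 58% of the stretching of the three forming and breaking bonds in the imaginary mode, and C7-C3 makes up 6% of the stretching of the three forming and breaking bonds in the imaginary mode.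

Where does the charge go as O8 leaves C6? The calculation gives a charge of -0.24 e on O8 at the reactant end of the path and then a charge of -0.45 e on O8 at the transition state. The carbonyl carbon carries a charge of 0.50 e on C7.

Now the energies. On the convention: what follows is electronic energy at B3LYP-D3(BJ)/def2-SVP in the gas phase wherever nothing else is named, with each barrier counted from the minimum at the reactant end of the path. The calculation finds that the same saddle point gives a barrier in electronic energy above the minimum at the reactant end of the path in the gas phase of 96.4 kcal/mol at M06-2X/def2-TZVP, 95.5 kcal/mol at ωB97M-V/def2-TZVP and 97.9 kcal/mol at B3LYP-D3(BJ)/def2-SVP. The two fragments are reached with a reaction energy of 81.1 kcal/mol in electronic energy between the minima at the two ends of the path at B3LYP-D3(BJ)/def2-SVP in the gas phase.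

The guesses can now be taken in turn. On the height of the climb: the blind forecast of 72.0 kcal/mol for the barrier in electronic energy above the minimum at the reactant end of the path at B3LYP-D3(BJ)/def2-SVP in the gas phase came out 25.9 kcal/mol too low. On the place of the saddle point: the blind forecast that the transition state would be late does not hold: the saddle point is central. On the closing bond: the blind forecast of 1.85 Å for C7-O8 at the transition state came out 0.31 Å too long. On the carbon-carbon bond: the forecast of 2.15 Å for C7-C3 came out 0.56 Å too long.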